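Which bonds are made and broken, and between which atoms, in the step `COc1cccc([CH2:8][CH2:3][S@@:5](C)=[O:6])c1>>COc1cccc([CH:8]=[CH2:3])c1.C[S:5][OH:6]`? The step drawn here, read from left to right, is a sulfoxide syn elimination. The bond H8-O6 has to be made, and the bonds H8-C8 and C3-S5 have to be broken. In the reactant `COc1cccc([CH2:8][CH2:3][S@@:5](C)=[O:6])c1`, a benzene ring carries a methoxy group and, meta to it, a two-carbon chain. C8 is the chain carbon joined to the ring, and it bears H8. C3 is the chain carbon joined to S5. S5 is the stereogenic sulfur of the sulfoxide, and it bears a methyl group and O6, drawn doubly bonded to it. H8 passes from C8 to O6, and S5 leaves C3. C8-C3 rises to a double bond, and S5-O6 drops to a single bond. One product is the styrene `[CH2:3]=[CH:8]c1cccc(OC)c1`, whose vinyl group stands meta to the methoxy group. The other is methanesulfenic acid `C[S:5][OH:6]`, in which S5 carries the methyl group and O6, and O6 carries the former H8. Barriers are told in electronic energy, at B3LYP-D3(BJ)/def2-SVP; as its zero a barrier has the reactant at its lowest located minimum; no structure was relaxed in a solvent model: each such model acts on the gas-phase geometries as they are. For this step a barrier of 26.2 kcal/mol in a conductor-like polarizable continuum model of acetonitrile stands beside one of 25.3 kcal/mol in the SMD (solvation model based on density) continuum model of acetonitrile, and the shift is -0.9 kcal/mol. Looking at all 96 counted steps of this class, the same change of model shifts the barrier by -0.8 kcal/mol in the median, and by -1.0 kcal/mol to -0.4 kcal/mol in eight of ten; this step is one of the counted; it lies within that span. For a further step that belongs to this class, the barrier in the SMD model of acetonitrile is estimated as the one in the conductor-like model of acetonitrile less 0.8 kcal/mol, in most cases within 0.4 kcal/mol, the span's greatest distance from the median; the margin is on the shift alone, not on how true either model is. Carried out on this step, the rule gives 26.2 kcal/mol less 0.8 kcal/mol, that is 25.4 kcal/mol, beside 25.3 kcal/mol computed in the SMD model of acetonitrile; the two lie 0.1 kcal/mol apart, inside the margin; the barrier in the conductor-like model of acetonitrile, left as it is, lies 0.9 kcal/mol from the value computed in the SMD model of acetonitrile.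

How often such an estimate holds was counted on some computed cases of the class; for further cases it may hold less often.

On the same geometries the more reliable ωB97M-V/def2-TZVP puts this step's gas-phase barrier 10.7 kcal/mol higher than B3LYP-D3(BJ)/def2-SVP does.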